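`C[C@H:1]1[CH:4]=[C:3](Oc2ccccc2)[O:9]1`

Read the groups off the drawing: a methyl group and one hydrogen sit on C1, one hydrogen sits on C4, and a phenoxy group sits on C3, joined through its oxygen. The step as drawn is `C[C@H:1]1[CH:4]=[C:3](Oc2ccccc2)[O:9]1>>C/[CH:1]=[CH:4]/[C:3](Oc1ccccc1)=[O:9]`. As drawn, from left to right, this step is a four-electron ring opening of a 2H-oxete.

The reactant, `C[C@H:1]1[CH:4]=[C:3](Oc2ccccc2)[O:9]1`, has a small ring of four atoms: C1, C4, C3 and O9. O9 links C1 to C3, and C3 and C4 share the ring's double bond. C3 carries two oxygens, the ring oxygen O9 and the oxygen of the phenoxy group. C1 is the saturated ring carbon, and the drawing marks it as a stereocentre. The phenyl ring stands outside the ring of four atoms, and none of its bonds changes. The bond from the methyl group to C1 stays as well.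

All four ring bonds change in this one step. O9-C1 breaks, and the ring opens there. C3-C4 drops to a single bond. C4-C1 rises to a double bond. O9-C3 rises to a double bond. No bond forms between atoms that were unconnected in the reactant.

The product, `C/[CH:1]=[CH:4]/[C:3](=[O:9])Oc1ccccc1`, is an open-chain phenyl ester. C3 now bears O9 as a carbonyl oxygen, next to the phenoxy group. C1 and C4 now share a carbon-carbon double bond, drawn trans, with the methyl group on C1 and the ester carbon C3 on C4. C1 is no longer a stereocentre.

Both barriers are electronic energies in the gas phase, counted from the reactant at its lowest located minimum, on geometries from B3LYP-D3(BJ)/def2-SVP. This step's barrier is 22.9 kcal/mol at M06-2X/def2-TZVP and 20.1 kcal/mol at ωB97M-V/def2-TZVP: it moves by -2.8 kcal/mol. The 206 steps of its class computed alike show -2.7 kcal/mol in the median for that change, eight of ten between -3.1 kcal/mol and -2.3 kcal/mol: this step lies inside that span. What to allow for on a next step of this class computed alike: 0.4 kcal/mol around the barrier at M06-2X/def2-TZVP with the class's median added, as in eight of ten or more of these steps. For this step the sum is 20.2 kcal/mol and the barrier at ωB97M-V/def2-TZVP 20.1 kcal/mol: 0.1 kcal/mol apart, within the allowance.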